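I start with what is drawn. The reactant is `O=[N+]([O-])/[C:9](=[CH:1]/[CH:2]=[CH2:6])[CH:4]=[CH2:5]`. A chain of six carbons runs C5, C4, C9, C1, C2, C6, with a methylene group at each end. The nitro group sits on C9, an inner carbon of that chain. C5 and C6 carry nothing but hydrogens. The product is `O=[N+]([O-])[C:9]1=[CH:4][CH2:5][CH2:6][CH:2]=[CH:1]1`, a six-membered ring that still has the nitro group on C9.

I go through the bonds. C6-C5 forms and closes the ring. C6-C2 drops to a single bond. C4-C5 drops to a single bond. C1-C9 drops to a single bond. C2-C1 rises to a double bond. C9-C4 rises to a double bond. One step, one molecule.

What would one guess from the drawing alone? The forecaster reasoned that a nitro group away from the two closing ends could act only through the conjugated chain. It thought that the group pulls electron density out of the carbon framework and loosens the pi bonds, so the barrier should fall somewhat below that of the unsubstituted triene. It expected a small cost for twisting the chain until the ends can meet. For the reaction energy, the forecaster reasoned that trading a pi bond for a sigma bond should release energy. It thought that the nitro group would keep its conjugation in the product, so the value should stay near that of the parent closure.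

Now I need an energy, and first a convention: what follows is electronic energy at ωB97M-V/def2-TZVP on geometries from B3LYP-D3(BJ)/def2-SVP in the gas phase wherever nothing else is named, with each barrier counted from the reactant at its lowest located minimum. The climb to the saddle point comes out as a 25.4 kcal/mol barrier in electronic energy above the reactant at its lowest located minimum at ωB97M-V/def2-TZVP//B3LYP-D3(BJ)/def2-SVP in the gas phase. On the barrier, the blind forecast of 27.0 kcal/mol for the barrier in electronic energy above the reactant at its lowest located minimum at ωB97M-V/def2-TZVP//B3LYP-D3(BJ)/def2-SVP in the gas phase came out 1.6 kcal/mol too high, which counts as a hit. The far side of the step shows a reaction energy of -24.3 kcal/mol in electronic energy between the separate, relaxed molecules of the two sides at ωB97M-V/def2-TZVP//B3LYP-D3(BJ)/def2-SVP in the gas phase. The blind forecast of -15.0 kcal/mol for the reaction energy in electronic energy between the separate, relaxed molecules of the two sides at ωB97M-V/def2-TZVP//B3LYP-D3(BJ)/def2-SVP in the gas phase came out 9.3 kcal/mol too high.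

From where do I count? The path itself ends in a minimum on the reactant side, and from there I get a 22.0 kcal/mol barrier in electronic energy above the minimum at the reactant end of the path at ωB97M-V/def2-TZVP//B3LYP-D3(BJ)/def2-SVP in the gas phase.

Then I keep the geometries and swap the method. Side by side, with the saddle point and the minima on both sides kept as optimised at B3LYP-D3(BJ)/def2-SVP, the barrier in electronic energy above the reactant at its lowest located minimum in the gas phase comes to 23.7 kcal/mol at B3LYP-D3(BJ)/def2-SVP, 25.5 kcal/mol at M06-2X/def2-TZVP, 22.2 kcal/mol at PBE0-D3(BJ)/def2-SVP, 25.1 kcal/mol at ωB97X-D/6-311+G(d,p) and 25.4 kcal/mol at ωB97M-V/def2-TZVP. I take the shifts against the geometry's own level one at a time. To begin, in electronic energy in the gas phase, the change from B3LYP-D3(BJ)/def2-SVP to M06-2X/def2-TZVP//B3LYP-D3(BJ)/def2-SVP raises the barrier, counted from the reactant at its lowest located minimum, by 1.8 kcal/mol. Next, in electronic energy in the gas phase, the change from B3LYP-D3(BJ)/def2-SVP to PBE0-D3(BJ)/def2-SVP//B3LYP-D3(BJ)/def2-SVP lowers the barrier, counted from the reactant at its lowest located minimum, by 1.5 kcal/mol. Finally, in electronic energy in the gas phase, the change from B3LYP-D3(BJ)/def2-SVP to ωB97X-D/6-311+G(d,p)//B3LYP-D3(BJ)/def2-SVP raises the barrier, counted from the reactant at its lowest located minimum, by 1.5 kcal/mol.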